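Student: How high does the barrier of this rearrangement come out, and how close did a forecast from the structures alone get?

Let us begin with what the forecaster could see. It had the two drawn structures, the list of bonds that change, the method and the medium. It had no geometry of the saddle point and no energy. The reactant is `[H]/N=[C:9]1\N[CH:2]1[C:5](C)(N)[CH:3]=O` and the product is `[H]/N=[C:9](\N/[CH:2]=[C:5](/C)N)[CH:3]=O`.

Read the drawings yourself before anything else. In the reactant C9, C2 and a nitrogen make a ring of three atoms, and C9 bears an imine nitrogen outside that ring. C2 is bonded to C5, which bears a methyl group, an amino group and the formyl carbon C3. In the product the small ring is gone. C9-C2 breaks, C5-C3 breaks, and C9-C3 forms, so the formyl group sits on C9 in the product. C5-C2 rises to a double bond. The four reacting atoms C9, C2, C5 and C3 form a ring of four atoms at the transition state.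

Now the forecast. The forecaster reasoned that opening the small ring and building a conjugated product should make the step release energy. It thought that the amino group on C5 would ease the departure of C3. It argued that the two nitrogens on C9 should make that carbon ready to accept the incoming acyl carbon. The forecaster judged that a four-centre acyl shift coupled to a ring opening would be geometrically demanding, and it concluded that the barrier should be neither small nor extreme. For the geometry it expected both breaking bonds to be clearly stretched. For the position of the transition state, it guessed central.

Then the calculation. A word on conventions comes before the energies: barriers are counted from the reactant as the data set optimised it on its own; unless something else is named they are given in electronic energy, in the gas phase, at B3LYP-D3/TZVP. The saddle point and the energies, at B3LYP-D3/TZVP, come from the RGD1 data set, which assigned the saddle point to this reaction with a trained classifier and reports no path followed from it at a DFT level; ours, on the data set's geometries, are the bond orders and charges, at B3LYP-D3(BJ)/def2-SVP. The data set lists this step in the opposite direction: the side told here as the reactant is the one that it lists as the product, and the barrier told here is counted from the data set's own energies of the saddle point and of that side.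

Geometry comes next. The saddle point shows C9-C2 at 1.74 Å and C5-C3 at 1.68 Å and C9-C3 at 1.74 Å at the transition state. For the bonding a definition is needed: by bond order is meant the Wiberg bond order in the IAO basis, by charge the IAO charge, at B3LYP-D3(BJ)/def2-SVP on the data set's geometries. The two breaking bonds compare as follows: the bond order of C9-C2 at the transition state, 0.43, is smaller than that of C5-C3, 0.73. The calculation also gives a C9-C3 bond order of 0.61 at the transition state and a C5-C2 bond order of 1.04. On how far each breaking bond has come: C9-C2 stands at 55% of its change in bond order, and C5-C3 stands at 23% of its change in bond order. For the forming bond, C9-C3 stands at 62% of its change in bond order. On the migrating carbon's two bonds: C9-C3 is further along than C5-C3 at the transition state. As an average, the three forming and breaking bonds have made 47% of their change in bond order on average at the transition state.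

Now your question about the height. The calculation gives a barrier in electronic energy at B3LYP-D3/TZVP in the gas phase (above the reactant as the data set optimised it on its own) that comes to 62.1 kcal/mol. For the balance between the two sides it gives a reaction energy of -37.1 kcal/mol in electronic energy at B3LYP-D3/TZVP in the gas phase (between the molecules of the two sides, each as the data set optimised it on its own). The way back has a reverse barrier of 99.3 kcal/mol in electronic energy at B3LYP-D3/TZVP in the gas phase (above the product as the data set optimised it on its own).

That leaves the verdicts, item by item. On the position of the saddle point: the blind forecast that the transition state would be central holds: the saddle point is central. On the ring bond: the blind forecast of 2.00 Å for C9-C2 at the transition state came out 0.26 Å too long. On the bond to the formyl carbon: the forecast of 2.05 Å for C5-C3 came out 0.37 Å too long. On the barrier: the blind forecast of 33.0 kcal/mol for the barrier in electronic energy at B3LYP-D3/TZVP in the gas phase (above the reactant as the data set optimised it on its own) came out 29.1 kcal/mol too low.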